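How does the step `O=c1o[cH:2][cH:5][cH:7][cH:1]1.COC[C:8](C)=[CH2:9]>>COC[C@@:8]1(C)[C@H:1]2C(=O)O[C@H:2]([CH:5]=[CH:7]2)[CH2:9]1` run from its two partners to the bridged lactone, and how high is its barrier?

In `O=c1o[cH:2][cH:5][cH:7][cH:1]1` the ring holds six atoms, one of them the ring oxygen. C2 is bonded directly to that ring oxygen, and C1 stands next to the carbonyl carbon. C5 and C7 lie between them. In `COC[C:8](C)=[CH2:9]`, C9 is a bare methylene end, while C8 carries a methyl group and a methoxymethyl group. Two bonds form, C1-C8 and C2-C9, and none breaks. C8-C9 drops to a single bond, C7-C5 rises to a double bond, and C1-C7 and C5-C2 drop to single bonds. In `COC[C@@:8]1(C)[C@H:1]2C(=O)O[C@H:2]([CH:5]=[CH:7]2)[CH2:9]1` the lactone group bridges C1 and C2 through the carbonyl carbon and the ring oxygen, C5 and C7 make a second bridge, and C8 and C9 make a third. C8 is now a quaternary carbon.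

As drawn, from left to right, this step is a Diels-Alder reaction of a 2-pyrone with an alkene.

One would expect the ring to resist giving up its conjugation, and that loss should set the barrier. The forecaster reasoned that building the quaternary centre at C8 should add to the cost. The forecaster reasoned that an electron-poor lactone diene should draw the nucleophilic methylene C9 toward the electrophilic C2 first. The forecaster expected C8 to lag behind and C1-C8 to close later along the same descent. The forecaster judged that neither partner would be polarized enough to hold a discrete intermediate, so it expected a path in one stage. It expected a central transition state, roughly midway in bond progress.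

Unless the sentence names something else, read every energy as electronic energy at B3LYP-D3(BJ)/def2-SVP in the gas phase and every barrier as measured from the complex of the two partners. The bond orders are of Wiberg's kind, in the IAO basis.

Where does the transition state lie? The transition state is reached at 45% of the stretch of the path in which the bonds change. The blind forecast that the transition state would be central does not hold: judged by how far the bond changes have come, the transition state is early.

The bonds to watch are C1-C8 and C2-C9. 49% of the way along the stretch of the path in which the bonds change, the electronic energy at B3LYP-D3(BJ)/def2-SVP in the gas phase lies 23.1 kcal/mol above the complex of the two partners; C1-C8 measures 2.33 Å (bond order 0.35), C2-C9 measures 2.03 Å (0.52).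

How high is the barrier? The calculation finds a barrier of 26.3 kcal/mol in electronic energy above the complex of the two partners at ωB97M-V/def2-TZVP//B3LYP-D3(BJ)/def2-SVP in the gas phase. Beside it stands a barrier of 23.5 kcal/mol in electronic energy above the complex of the two partners at B3LYP-D3(BJ)/def2-SVP in the gas phase. The blind forecast of 24.0 kcal/mol for the barrier in electronic energy above the complex of the two partners at B3LYP-D3(BJ)/def2-SVP in the gas phase came out 0.5 kcal/mol too high, which counts as a hit.

On the sequence of the two new bonds, the blind forecast that C2-C9 would change before C1-C8 along the path has the numbers leaning its way: they put C2-C9 ahead, though not by enough on every measure for a firm call. As for the shape of the path, the forecast that the path would run in one stage holds: along the path the bonds change in one stage.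

Next, C1-C8 and C2-C9 are read once more. 98% of the way along the stretch of the path in which the bonds change, the electronic energy at B3LYP-D3(BJ)/def2-SVP in the gas phase lies 7.7 kcal/mol below the complex of the two partners; C1-C8 measures 1.80 Å (bond order 0.83), C2-C9 measures 1.57 Å (0.96). The path goes on beyond the point at 98% of that stretch: the energy there is still 8.8 kcal/mol above the minimum at the product end of the path. The step has a reaction energy of -16.5 kcal/mol in electronic energy between the minima at the two ends of the path at B3LYP-D3(BJ)/def2-SVP in the gas phase.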